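The forecaster thought at once of a ring expansion, and it reasoned that a four-membered lactam would open out into a six-membered ring. The reactant is `C=[C:7]1NC(=O)[CH:6]1/[N:2]=[N:8]/C` and the product is `C=[C:7]1NC(=O)[CH:6]=[N:2][N:8]1C`. Read off the drawings, C7 belongs to the small ring and bears an exocyclic methylene group, with the ring nitrogen next to it. C6 is the ring carbon between C7 and the carbonyl group, and it carries the azo group through N2. N8 is the outer azo nitrogen and bears a methyl group. Between the two drawings C7-C6 breaks and N8-C7 forms. C6-N2 rises to a double bond, and N8-N2 drops to a single bond. The four reacting atoms make up a four-membered ring at the saddle point.

The forecaster reasoned that the groups around these atoms would all help. It thought that C7 could be steadied by the lone pair of the neighbouring nitrogen and by the methylene group as its bond to C6 stretched. The forecaster argued that character building up on C6 would spread into the carbonyl oxygen and along the azo nitrogens, and that this would put bonding capacity on N8. The breaking bond was expected to be stretched beyond a normal single bond, and the forming bond was expected to be the longer of the two. The forecaster judged that a shift of this kind could not be a clean pericyclic event, so it expected a real cost in energy. It thought that the help at C6 and C7 would keep that cost below a plain homolysis. With both bonds pictured as about equally made and broken, the transition state was expected to be central.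

The saddle point and the energies are the RGD1 data set's: electronic energies at B3LYP-D3/TZVP in the gas phase, each side as the set optimised it. The set assigned the saddle point to this reaction with a trained classifier and reports no path followed from it at a DFT level. Bond orders (Wiberg, IAO basis) and IAO charges are ours, at B3LYP-D3(BJ)/def2-SVP on the set's geometries.

For the two bonds that matter, the calculation gives 2.12 Å for N8-C7 and 2.11 Å for C7-C6 at the transition state. In bond order terms it finds a bond order of 0.33 for N8-C7 and a bond order of 0.46 for C7-C6. On how much each has changed: N8-C7 stands at 31% of its change in bond order, and C7-C6 stands at 52% of its change in bond order. By this measure the breaking is further along than the forming, whereas the forecaster had pictured the two as about equal. The other two bonds of the four-membered ring show a bond order of 1.20 for C6-N2 and a bond order of 1.73 for N8-N2.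

Now the energies. The calculation gives a 50.6 kcal/mol barrier above the reactant. For the step as a whole it gives a reaction energy of -31.8 kcal/mol. The way back faces an 82.4 kcal/mol reverse barrier above the product.

On the forming bond: the blind forecast of 2.30 Å for N8-C7 at the transition state is 0.18 Å longer than the calculated value. On the breaking bond: the forecast of 2.15 Å for C7-C6 is 0.04 Å longer than the calculated value and counts as a hit. On the place of the saddle point: the blind forecast that the transition state would be central holds: the saddle point is central. On the energy: the blind forecast of 33.0 kcal/mol for the barrier lies 17.6 kcal/mol under the calculated value.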